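Which bonds change when this diazo compound and this imine combine, and what stands at the reacting atoms?

In `CC(=O)[CH:3]=[N+:7]=[N-:4]`, C3 carries an acetyl group and one hydrogen, and the diazo group ends in N4, with a formal positive charge on N7 and a formal negative charge on N4. In `C/[N:2]=[CH:8]/CC(F)F`, N2 carries a methyl group, and C8 carries one hydrogen and a methylene group whose neighbouring carbon bears two fluorines. The product is `CC(=O)[C@H:3]1[N:7]=[N:4][N:2](C)[C@H:8]1CC(F)F`.

The step drawn here, read from left to right, is a 1,3-dipolar cycloaddition of a diazo compound to an imine.

C3-C8 forms, joining the acetyl-bearing carbon to the imine carbon. N4-N2 forms, joining the end nitrogen of the diazo group to the imine nitrogen. The product contains a ring of five atoms: C3, N7, N4, N2 and C8. No bond breaks in the drawing. C3-N7 drops to a single bond, and C8-N2 drops to a single bond. The formal charges on N7 and N4 are gone, and the product is drawn with a double bond between these two nitrogens. N2 has three single bonds, to N4, C8 and the methyl carbon. C3 and C8 are drawn as stereocentres.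

Both levels are run on one set of geometries, from B3LYP-D3(BJ)/def2-SVP; a reaction energy is the difference between the separate, relaxed molecules of the two sides; electronic energies in the gas phase are used throughout. This step's reaction energy reads -10.2 kcal/mol at B3LYP/def2-SVP and -18.7 kcal/mol at B3LYP-D3(BJ)/def2-SVP: the reaction energy shifts by -8.5 kcal/mol. In this class, with 68 steps counted, the median shift is -7.8 kcal/mol and eight of ten fall between -9.2 kcal/mol and -6.0 kcal/mol; among those counted, this step lies inside that span. With a further step of this class in hand, its reaction energy at B3LYP/def2-SVP less 7.8 kcal/mol stands for the one at B3LYP-D3(BJ)/def2-SVP; the margin is 1.8 kcal/mol (how far the span above reaches from its median); such a margin covers the move from one level to the other and says nothing of the error left at the second. Worked on this step, -10.2 kcal/mol less 7.8 kcal/mol makes -18.0 kcal/mol; at B3LYP-D3(BJ)/def2-SVP the calculation gives -18.7 kcal/mol, a gap of 0.7 kcal/mol, inside the margin.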